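Bonds to make and to change, by atom label, straight off the drawing: `[CH2:2]=[S+:6][O-:3].O=C(C1CC1)[CH:4]=[CH2:9]>>O=C(C1CC1)[C@@H:4]1[O:3][S:6][CH2:2][CH2:9]1`. As drawn, from left to right, this step is a 1,3-dipolar cycloaddition of a sulfine (a thiocarbonyl oxide) to an alkene.

Two bonds form: C2-C9 and O3-C4. The partner holding C2, S6 and O3 is the sulfine, `[CH2:2]=[S+:6][O-:3]`, a chain of three heavy atoms. C2 is a methylene end with two hydrogens, double-bonded to S6, and O3 is singly bonded to S6. As drawn, S6 carries the formal positive charge and O3 the formal negative one. The other partner, `O=C(C1CC1)[CH:4]=[CH2:9]`, is cyclopropyl vinyl ketone. Its alkene carbons are C4 and C9. C9 is a terminal methylene end with two hydrogens; C4 bears one hydrogen and the carbonyl carbon, which also carries the three-membered cyclopropyl ring. The carbonyl group and the cyclopropyl ring are drawn unchanged on both sides. The new bonds join the methylene end of the sulfine to the methylene end of the alkene, and the sulfine oxygen to the alkene carbon bearing the carbonyl group. C2-S6 drops to a single bond, and C9-C4 drops to a single bond. At the transition state the reacting atoms form a ring of five atoms, and its shape is exo, with the ketone's carbonyl group s-cis to the reacting C9-C4 double bond. The product, `O=C(C1CC1)[C@H:4]1[CH2:9][CH2:2][S:6][O:3]1`, has a new saturated five-membered ring of C4, O3, S6, C2 and C9, with no formal charges. C2 and C9 are now methylene groups within that ring, and C4 bears O3, C9, one hydrogen and the carbonyl group, as a stereocentre drawn in one configuration.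

Gas phase, electronic energies, barriers from the separated molecules; the geometries come from B3LYP-D3(BJ)/def2-SVP. The barrier of this step: 13.5 kcal/mol at M06-2X/def2-TZVP; 14.5 kcal/mol at ωB97M-V/def2-TZVP; the move, +1.0 kcal/mol. Eight of ten of the 423 steps of its class computed alike show a move between -0.3 kcal/mol and +0.8 kcal/mol, with a median of +0.3 kcal/mol: this step lies over the upper end of that span. A small median move, +0.3 kcal/mol: on a next step of this class computed alike allow for 0.6 kcal/mol around the barrier at M06-2X/def2-TZVP with the median added: so near the sum came to the barrier at ωB97M-V/def2-TZVP in eight of ten or more of these steps. For this step the sum is 13.8 kcal/mol and the barrier at ωB97M-V/def2-TZVP 14.5 kcal/mol: 0.7 kcal/mol apart, outside the allowance.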